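Bonds to break and make, on the labels of `CC(=O)OC[C@@:4]1(C(F)(F)F)[CH2:2][C:5](=O)[O:6]1>>CC(=O)OC[C:4](C(F)(F)F)=[CH2:2].O=[C:5]=[O:6]`: C2-C5 and C4-O6 break, C2-C4 rises to a double bond, and O6-C5 rises to a double bond.

The step drawn here, read from left to right, is a loss of carbon dioxide from a beta-lactone ([2+2] cycloreversion to an alkene).

On the left stands one molecule with a four-membered ring of C4, C2, C5 and O6. C5 is the carbonyl carbon of that ring, and it carries a doubly bonded oxygen besides O6 and C2. C2 is a methylene carbon with two hydrogens. C4 is the drawn stereocentre. It bears a trifluoromethyl group and a side chain, a methylene carbon that holds an acetate ester through the ester's single-bonded oxygen.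

On the right stand two separate molecules. One is an alkene: C2 is its terminal methylene end, and C4 is its inner carbon, with the trifluoromethyl group and the acetate side chain as its two substituents. C4 is no stereocentre on this side. The other molecule is carbon dioxide, built from C5, O6 and the oxygen that was the carbonyl oxygen of the ring, with both oxygens doubly bonded to C5.

The energies are electronic, in the gas phase; each reaction energy is taken between the separate, relaxed molecules of the two sides; the two levels differ in how the energy is computed, not in the structures: the geometries are those of B3LYP-D3(BJ)/def2-SVP. For this step the calculation gives a reaction energy of -8.1 kcal/mol at B3LYP-D3(BJ)/def2-SVP and of -15.4 kcal/mol at B3LYP-D3(BJ)/def2-TZVP; that is a shift of -7.3 kcal/mol. Among the 172 steps counted for this class, the median shift is -6.0 kcal/mol and eight of ten fall between -6.7 kcal/mol and -5.1 kcal/mol; this step, one of those counted, lies under that span. Given a further step of the class, the estimate of the reaction energy at B3LYP-D3(BJ)/def2-TZVP is the value at B3LYP-D3(BJ)/def2-SVP less 6.0 kcal/mol, give or take 0.9 kcal/mol, as far as that span reaches from the median; it is the shift's spread that the margin measures: how near either level comes to the true value is another matter. This step by the rule: -8.1 kcal/mol less 6.0 kcal/mol comes to -14.1 kcal/mol; at B3LYP-D3(BJ)/def2-TZVP the calculation gives -15.4 kcal/mol; the two values lie 1.3 kcal/mol apart, outside the margin.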